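For the step `CC1(C)CCC[C@]2(C)[C@@H]1C(C=C([C@H]2/[CH:7]=[N:11]/c1ccc(F)cc1)C)=O.C1CC[CH:9]=[C:3]([N:2]2[C@@H](CCC2)[C:6](=O)[OH:10])C1>>CC1(C)CCC[C@@]2(C)[C@@H](C(C)=CC(=O)[C@@H]21)[C@@H:7]([NH:11]c1ccc(cc1)F)[C@H:9]1/[C:3](CCCC1)=[N+:2]1/[C@H]([C:6](=O)[O-:10])CCC1`, what is the barrier, and what are the lengths of C7-C9 and H10-O10 at the saddle?

The forecaster reasoned that an acid held on the same molecule as the nucleophile would deliver carbon and proton in one cyclic event.

The change drawn is an addition of a proline enamine to an imine.

In the substrate, C7 and N11 form the imine, and N11 carries the fluorophenyl ring. C7 is bonded to a ring carbon of the bicyclic ketone unit. In the enamine, C3 and C9 form the carbon-carbon double bond, and C3 is bonded to N2. The proline ring has five atoms, and the ring of the enamine double bond has six. H10 is bonded to O10 in the carboxylic acid group, whose carbon is C6. In the product, C7-C9 is a new bond, the former H10 is bonded to N11, and H10-O10 is lost. The drawn product has a formal positive charge on N2 and a formal negative charge on O10.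

The forecaster reasoned toward three quantities. It reasoned that the proton would have to move with the bond formation. The forecaster judged N11 a fairly good base. H10 should be shared between O10 and N11, a little nearer O10. The H10-O10 distance should be stretched beyond a normal hydroxyl length.

The forecaster pictured a polar addition activated by protonation, which should allow a fairly short C7-C9. The bicyclic substituent on C7 should discourage a very tight approach.

For the barrier, the electronic cost from the separated partners should be small. The forecaster argued that contact between acid and imine would offset much of that cost. Joining two large molecules into one ordered assembly should add an entropy penalty at one atmosphere. The substituent near C7 should add a little more. The forecaster concluded that these three items would set the free energy barrier.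

OrbMol v2 (a neural network potential) yielded energies and coordinates.

Gas-phase free energy (Grimme's treatment of low modes, 298 K, 1 atm) is meant, measured from the separate molecules, if nothing else is said.

The two sides of the drawn step are separated by a 31.0 kcal/mol reaction energy between the isolated, relaxed molecules of both sides. For the saddle point, the computation shows a barrier of 39.3 kcal/mol. The blind guess of 20.0 kcal/mol for the barrier lies 19.3 kcal/mol under the calculated value. The path began from a single starting conformer.

Now the structure of the saddle point. GFN2-xTB supplied the bond orders, of Wiberg's kind. Around the enamine, the saddle point shows a bond order of 1.32 for C3-C9 at the saddle beside a bond order of 1.40 for N2-C3. On the imine and the acid group, the same structure shows a bond order of 1.33 for C7-N11 and a bond order of 1.46 for O10-C6.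

The new carbon-carbon bond between the two molecules is the next question. The computed saddle point shows C7-C9 measuring 2.21 Å in the transition state. The forecast of 2.08 Å for C7-C9 is 0.13 Å shorter than the calculated value. That contact carries a bond order of 0.39 for C7-C9. Next comes C7-C9 at 1.63 Å at the product end.

The proton remains. On the nitrogen side, the saddle point has N11-H10 at 1.04 Å at the transition state with a bond order of 0.84 for N11-H10. Next to that stands N11-H10 at 1.01 Å at the path's product end. On the oxygen side, the reactant has H10-O10 measuring 0.98 Å at the reactant end of the path. The saddle point has a bond order of 0.06 for H10-O10 at the saddle and H10-O10 at 1.78 Å in the transition structure. The guess of 1.30 Å for H10-O10 is 0.48 Å shorter than the calculated value. The potential approximates ωB97M-V with def2-TZVPD. A correction fitted to DFT on steps of this kind lowered the energy of the saddle point by three tenths of a kcal/mol.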